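Begin with what is drawn, and ask what it can tell us before any figure appears: `C1CCCC(C1)c1[nH]c2c(cc(c(c2)Oc2ccc(F)cc2)NC(CC[CH:4]=[CH2:2])=O)n1.C1CCCC(C1)[C:8]#[N+:9][O-:7]>>c12cc(Oc3ccc(cc3)F)c(NC(=O)CC[C@@H:4]3[CH2:2][C:8](C4CCCCC4)=[N:9][O:7]3)cc2nc([nH]1)C1CCCCC1`. The drawing shows a cycloaddition of a nitrile oxide to a terminal alkene.

What can be read off? In the substrate, C2 is the methylene end of the alkene and C4 carries the chain that runs through two methylene groups to the amide carbonyl. In the cyclohexyl nitrile oxide, C8 carries the cyclohexyl ring and is joined to N9, which is joined to O7. C2-C8 and C4-O7 form, and C2-C4 turns into a single bond. C8-N9 is drawn triple on the left and double on the right. The product carries a new five-membered ring. What has to be known now is how high the barrier is, and how long the two new bonds are at the transition state.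

The forecaster saw the structures, the changing bonds, the method and the questions, and no number. The forecaster reasoned that the two methylene groups would keep the amide and the benzimidazole from acting on the alkene. It judged that the step should behave like a simple nitrile oxide adding to a terminal alkene. The forecaster argued that the dipole would have to bend at carbon and nitrogen, and that bond formation would repay this cost only in part. It also thought that the dipole oxygen might bind to the amide or imidazole hydrogens and stabilise the reactants somewhat. The forecaster reasoned that the terminal carbon was unhindered and that the carbon end of the dipole would form the stronger bond. It expected C2-C8 to be the shorter of the two new bonds at the saddle point and C4-O7 the longer.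

Where do the figures come from? The neural network potential OrbMol v2 produced both geometries and energies. The potential was trained to match ωB97M-V/def2-TZVPD. Energies and geometries both include a correction from a small network taught on similar steps at the potential's target DFT level. The scale is gas-phase electronic energy, from the complex of the two partners.

What separates reactants and product in energy? The computation yields a reaction energy that comes to -41.6 kcal/mol between the minima at either end. And what must be paid to reach the transition state? The step has an 18.3 kcal/mol barrier, and the blind forecast of 16.0 kcal/mol for the barrier lay 2.3 kcal/mol too low. Just one starting arrangement and conformer of the partners was followed.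

What do the bonds look like at that point? Any answer needs a definition. GFN2-xTB gave the Wiberg bond orders and the charges. How much of the old bonding remains? The optimised structure has a C2-C4 bond order of 1.69 at the transition state, a C8-N9 bond order of 2.11 and an N9-O7 bond order of 1.33. Which way has charge moved between the partners? The substrate has given up electron density at the saddle point, and the cyclohexyl nitrile oxide has taken up electron density at the transition state.

What is the yardstick for the new carbon-carbon bond? The calculation returns a C2-C8 length of 1.50 Å at the end of the path. Against that stand a C2-C8 bond order of 0.28 at the saddle and C2-C8 measuring 2.14 Å at the transition state. The forecast of 2.24 Å for C2-C8 was 0.10 Å too long.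

The same questions go to the carbon-oxygen bond. The product has a C4-O7 distance of 1.45 Å at the path's product end. The saddle point shows a C4-O7 bond order of 0.18 at the saddle point and C4-O7 measuring 2.35 Å in the transition state. The guess of 2.38 Å for C4-O7 was 0.03 Å too long.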